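`Br[C:2]#[N+:6][O-:4].O=S(=O)(c1ccc(Cl)cc1)[C:3]#[N:5]`

Notes to self on this step. Bonds to make, C2-N5 and O4-C3, in the reaction as drawn: `Br[C:2]#[N+:6][O-:4].O=S(=O)(c1ccc(Cl)cc1)[C:3]#[N:5]>>O=S(=O)(c1ccc(Cl)cc1)[c:3]1[o:4][n:6][c:2](Br)[n:5]1`. No bond is drawn as breaking outright.

Take the partners one at a time. In `Br[C:2]#[N+:6][O-:4]` the carbon C2 carries the bromine and is triply bonded to N6, and N6 carries O4, with a positive formal charge on N6 and a negative one on O4. C2 and O4 are the two ends of that three-atom chain. In `O=S(=O)(c1ccc(Cl)cc1)[C:3]#[N:5]` the carbon C3 is bonded to the sulfur of the sulfonyl group and triply bonded to N5, and the sulfur also carries a benzene ring with chlorine in the para position.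

The drawing pairs C2 with N5 and O4 with C3. That puts O4 and N5 on either side of C3, the carbon with the sulfonyl group, and N5 and N6 on either side of C2, the carbon with the bromine. The ring of `O=S(=O)(c1ccc(Cl)cc1)[c:3]1[o:4][n:6][c:2](Br)[n:5]1` has five atoms, in the order C3, O4, N6, C2, N5. C2-N6 and N5-C3 are triple bonds on the left and ring bonds on the right, and N6-O4 is a ring bond too. The drawn product has no formal charges.

As drawn, from left to right, this step is a 1,3-dipolar cycloaddition of a nitrile oxide to a cyano group.

Things to pin down from the path: the place of the transition state and the height of the barrier. Conventions for everything below: unless something else is named, barriers are counted from the complex of the two partners and given in electronic energy, in the gas phase, at B3LYP-D3(BJ)/def2-SVP. Also, bond orders are Wiberg bond orders in the IAO basis and charges are IAO charges. The path has a single stage.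

How far apart do C2 and N5, and O4 and C3, stand on the climb? At 25% of the stretch of the path in which the bonds change, the electronic energy at B3LYP-D3(BJ)/def2-SVP in the gas phase is 13.6 kcal/mol above the complex of the two partners, with C2-N5 at 2.18 Å (bond order 0.20), O4-C3 at 2.24 Å (0.18).

Where does the transition state lie? The transition state is reached at 31% of the stretch of the path in which the bonds change.

How far have the bond changes come there? Judged by how far the bond changes have come at the transition state, 21% on average (under 40% early, over 60% late), the transition state is early; the per cent of the stretch says where it lies on the way, which is another measure.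

How high is the barrier? The calculation gives a barrier that comes to 14.0 kcal/mol above the complex of the two partners, in electronic energy at B3LYP-D3(BJ)/def2-SVP in the gas phase. Beside it stands a barrier that comes to 15.5 kcal/mol above the complex of the two partners, in electronic energy at ωB97M-V/def2-TZVP//B3LYP-D3(BJ)/def2-SVP in the gas phase.

What do C2-N5 and O4-C3 look like on the other side of the barrier? At 99% of the stretch of the path in which the bonds change, the electronic energy at B3LYP-D3(BJ)/def2-SVP in the gas phase is 41.8 kcal/mol below the complex of the two partners, with C2-N5 at 1.41 Å (bond order 1.18), O4-C3 at 1.42 Å (1.07).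

From the point at 99% of that stretch the energy has 11.1 kcal/mol yet to fall to the minimum at the product end of the path. The step has a reaction energy of -52.9 kcal/mol between the minima at the two ends of the path, in electronic energy at B3LYP-D3(BJ)/def2-SVP in the gas phase.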